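Two bonds have to be made in `COC(=O)[C:1](C#N)=[N+:5]=[N-:6].[CH:2]#[CH:7]>>COC(=O)[C@:1]1(C#N)[N:5]=[N:6][CH:7]=[CH:2]1`, C1-C2 and N6-C7, and none has to be broken outright. The step drawn here, read from left to right, is a 1,3-dipolar cycloaddition of a diazo compound to an alkyne. The diazo compound `COC(=O)[C:1](C#N)=[N+:5]=[N-:6]` carries a methyl ester group and a cyano group on C1, each attached through its carbon atom, and C1 is doubly bonded to N5. N5 bears the formal positive charge and the terminal N6 the formal negative charge. The alkyne `[CH:2]#[CH:7]` is acetylene itself: C2 and C7 are joined by a triple bond, and each holds one hydrogen and no other substituent. The product side has one molecule, `COC(=O)[C@@:1]1(C#N)[CH:2]=[CH:7][N:6]=[N:5]1`, a neutral five-membered ring made up of C1, N5, N6, C7 and C2, with its two nitrogen atoms adjacent. C1-N5 drops to a single bond, and C2-C7 drops to a double bond. C1 is the one ring atom with no double bond, and it has four different neighbours: the ester carbon, the cyano carbon, N5 and C2. The product is drawn with a single configuration at this centre. C2 and C7 each bear one hydrogen in the ring.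

Electronic energies in the gas phase are used throughout; reaction energies are differences between the separate, relaxed molecules of the two sides; both levels are run on one set of geometries, from B3LYP-D3(BJ)/def2-SVP. The reaction energy of this step is -39.8 kcal/mol at B3LYP-D3(BJ)/def2-SVP, -35.1 kcal/mol at B3LYP-D3(BJ)/def2-TZVP: a shift of +4.7 kcal/mol. For this class (479 counted steps), the median shift is +5.4 kcal/mol, with eight of ten between +4.5 kcal/mol and +7.5 kcal/mol; among those counted, this step lies inside that span. On a further step of the class, add 5.4 kcal/mol to its reaction energy at B3LYP-D3(BJ)/def2-SVP to estimate the one at B3LYP-D3(BJ)/def2-TZVP; 2.1 kcal/mol is the margin, that span's farthest reach from its median; that margin is on the change of level alone. Worked on this step, -39.8 kcal/mol plus 5.4 kcal/mol makes -34.4 kcal/mol; at B3LYP-D3(BJ)/def2-TZVP the calculation gives -35.1 kcal/mol, 0.7 kcal/mol away, inside the margin.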